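`COc1ccccc1[C:3]1([C:7](=O)[N:1]=[N+:9]=[N-:8])CCC1`

What does the step below make and break at C3, C7 and N1, and where does it stand in its class?

C3 is a member of a cyclobutane ring whose other three members are methylene groups. Beyond its two ring bonds, C3 carries C7 and a phenyl ring, and that phenyl ring bears a methoxy group on the carbon next to the one joined to C3. C7 is a carbonyl carbon, joined to C3, to its oxygen and to N1. N1 is the inner end of an azide chain: it is joined to C7 and to N9, N9 carries a formal positive charge, and the chain ends in N8, which carries a formal negative charge.

The step as drawn is `COc1ccccc1[C:3]1([C:7](=O)[N:1]=[N+:9]=[N-:8])CCC1>>COc1ccccc1[C:3]1([N:1]=[C:7]=O)CCC1.[N:9]#[N:8]`.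

The step drawn here, read from left to right, is a Curtius rearrangement.

The left side holds one molecule, an acyl azide. The right side holds two, an isocyanate and molecular nitrogen. The three nitrogen atoms of the azide chain divide between them: N1 goes with the isocyanate, and N9 and N8 make up the nitrogen molecule. C3-C7 breaks and C3-N1 is the new bond, so C3 passes from C7 to N1. N1-N9 breaks as well. C7-N1 rises to a double bond, and C7, with three partners on the left, has two on the right: N1 and its oxygen, with a double bond to each. N1 now has C3 and C7 as its partners. N9-N8 rises to a triple bond, and the formal charges on N9 and N8 are gone.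

The geometries come from B3LYP-D3(BJ)/def2-SVP and stay the same at both levels; each reaction energy is taken between the separate, relaxed molecules of the two sides; the energies are electronic, in the gas phase. This step's reaction energy reads -47.9 kcal/mol at B3LYP/def2-SVP and -44.6 kcal/mol at B3LYP-D3(BJ)/def2-SVP; that is a shift of +3.3 kcal/mol. Over 224 counted steps of this class, the median shift is +3.2 kcal/mol and eight of ten fall between +2.4 kcal/mol and +3.8 kcal/mol; this step, one of those counted, lies inside that span. On a further step of the class, its reaction energy at B3LYP/def2-SVP plus 3.2 kcal/mol stands for the one at B3LYP-D3(BJ)/def2-SVP; 0.8 kcal/mol is the margin, as far as that span reaches from the median; that margin is on the change of level alone. This step by the rule: -47.9 kcal/mol plus 3.2 kcal/mol comes to -44.7 kcal/mol, against -44.6 kcal/mol at B3LYP-D3(BJ)/def2-SVP, 0.1 kcal/mol away, inside the margin. This step's reaction energy is better taken from ωB97M-V/def2-TZVP, which on the same geometries gives -54.2 kcal/mol.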